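`C[N+:4](=[CH2:9])[N-:1]C(=O)C(F)(F)F.Cl[C:8]#[CH:2]>>C[N:4]1[CH2:9][CH:2]=[C:8](Cl)[N:1]1C(=O)C(F)(F)F` and `COC(=O)[N-:1][N+:4](C)=[CH2:9].Cl[C:8]#[CH:2]>>COC(=O)[N:1]1[N:4](C)[CH2:9][CH:2]=[C:8]1Cl`.

One class holds both reactions shown: taken from left to right as drawn, either one is a 1,3-dipolar cycloaddition of an azomethine imine to an alkyne.

Same in both, the trifluoromethyl member and the methoxy member: the left-hand side holds the alkyne, with chlorine on C8, hydrogen on C2 and the triple bond C2-C8. Beside it stands the azomethine imine, whose methylene carbon C9 is double-bonded to N4. N4 carries a methyl group and the positive charge; N1, bonded to N4, carries the negative charge and an acyl group. The right-hand side is one neutral molecule with a five-membered ring. That ring runs N1, N4, C9, C2, C8 and back to N1. Two bonds form in both members, C9-C2 and N1-C8; the left-hand side has neither. C9-N4 drops to a single bond, and C2-C8 drops to a double bond. The two formal charges are gone as well. The one change between the members is the group on the carbonyl carbon of the acyl unit: trifluoromethyl in the trifluoromethyl member, methoxy in the methoxy member. That carbonyl carbon is bonded to N1 on both sides. The changed group is one atom removed from N1, with the carbonyl carbon between them, on the left-hand side and on the right-hand side alike.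

Lower means further towards the negative; at 1.0 kcal/mol or less apart, two reaction energies are too close to call; both reaction energies are defined alike: the difference between the separate, relaxed molecules of the two sides, with the left-hand side subtracted; only the level changes; the reaction energies stay electronic and in the gas phase; at neither level is a structure relaxed again: reactants and products stand as optimised at B3LYP-D3(BJ)/def2-SVP.

At B3LYP-D3(BJ)/def2-SVP the reaction energy of the trifluoromethyl member is -62.4 kcal/mol and that of the methoxy member -69.6 kcal/mol, so that the methoxy member lies 7.2 kcal/mol lower.

For the reaction energy at B3LYP-D3(BJ)/def2-TZVP the calculation returns -53.6 kcal/mol for the trifluoromethyl member and -61.1 kcal/mol for the methoxy member; the methoxy member's reaction energy is the lower of the two, by 7.5 kcal/mol.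

The difference, the methoxy member's reaction energy less the trifluoromethyl member's, is what a formal exchange would cost or give: the methoxy member's reaction forwards together with the trifluoromethyl member's backwards.

The trifluoromethyl member's reaction energy shifts by +8.8 kcal/mol between B3LYP-D3(BJ)/def2-SVP and B3LYP-D3(BJ)/def2-TZVP; the methoxy member's shifts by +8.5 kcal/mol; the difference reads -7.2 kcal/mol at B3LYP-D3(BJ)/def2-SVP and -7.5 kcal/mol at B3LYP-D3(BJ)/def2-TZVP and so changes by 0.3 kcal/mol.

For 79 pairs from 92 reactions of the class, 0.3 kcal/mol is the median size of a difference's change, 8.6 kcal/mol that of a reaction energy's shift; in eight pairs out of ten the change is 0.8 kcal/mol or less; of 55 pairs with a lower member at B3LYP-D3(BJ)/def2-SVP, that member is still the lower at B3LYP-D3(BJ)/def2-TZVP in 54, the other one in none, and the call is too close in 1; this pair is part of that count.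

Given a further pair from this class, carry the difference at B3LYP-D3(BJ)/def2-SVP over unchanged; eight times out of ten the difference at B3LYP-D3(BJ)/def2-TZVP lies within 0.8 kcal/mol of that; the lower member stays the lower in 54 of 55 pairs that can be ranked; the 0.3 kcal/mol of a difference compares with 8.6 kcal/mol for a reaction energy on its own: at least double; whether either level is right in itself, these counts do not say.

In this pair the difference changes by 0.3 kcal/mol, within the rule's 0.8 kcal/mol; the methoxy member stays the lower member, at B3LYP-D3(BJ)/def2-SVP and at B3LYP-D3(BJ)/def2-TZVP.

How often such an estimate holds was counted on some computed cases of the class; for further cases it may hold less often.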